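A: Seeing `C[O:5][C@H:9](C)[CH2:1][O:3]N` go to `C[O:5][CH2:1][C@H:9](C)[O:3]N`, the forecaster thought of two oxygen groups trading places across the link between C1 and C9.

B: Read me the bonds from the drawing.

A: O5 carries a methyl group and sits on C9, the carbon that also bears a methyl group. O3 carries the amino group and sits on C1, the methylene carbon. C9-O5 breaks and C1-O3 breaks. C9-O3 forms and C1-O5 forms. C1, C9, O3 and O5 are the four atoms of the ring at the transition state.

B: What did the forecaster make of the height of the climb?

A: The forecaster reasoned that two strong carbon-oxygen bonds would have to stretch at once in a four-center arrangement with poor overlap. It expected nothing to help the exchange along, since no charged intermediate would form and the skeleton would stay intact. On that reasoning it guessed a barrier of the kind it thought typical of neutral shifts of this sort.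

B: And the place of the saddle point?

A: The forecaster judged that product and reactant should be nearly equal in energy, because the swap would only move the two oxygen groups between a primary and a secondary carbon. From that it expected a central transition state. For O5 it expected both of its bonds to be stretched to about the same length, with the forming C1-O5 guessed longer than the breaking C9-O5.

B: Then to the calculation, geometry before energy. Where does O5 stand between its two carbons?

A: Take its old bond as the start. The optimised structures have a C9-O5 distance of 1.42 Å at the reactant end of the path and a C9-O5 distance of 1.96 Å at the transition state. The forecast of 2.02 Å for C9-O5 is 0.06 Å longer than the calculated value and counts as a hit.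

B: And the bond that O5 makes to the methylene carbon?

A: At the saddle point there is a C1-O5 distance of 1.90 Å, on the way to a C1-O5 distance of 1.41 Å at the product end of the path. On that length, the blind forecast of 2.10 Å for C1-O5 at the transition state is 0.20 Å longer than the calculated value. The guess that the forming C1-O5 would be longer than the breaking C9-O5 does not hold: C1-O5 comes out slightly shorter.

B: What about O3, the other traveller?

A: Its two contacts are a C1-O3 distance of 1.96 Å and a C9-O3 distance of 2.02 Å.

B: Distances are one measure. How far have the bonds changed electronically?

A: A convention before that: charges are IAO charges and bond orders are Wiberg bond orders in the IAO basis, at B3LYP-D3(BJ)/def2-SVP. For the two bonds being given up, the bond order of C9-O5 at the transition state, 0.37, and that of C1-O3, 0.37, are about the same. For the two new ones, the bond order of C9-O3 at the transition state, 0.33, is smaller than that of C1-O5, 0.41.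

B: Does that give a single figure for the whole ring?

A: It does: on average the four forming and breaking bonds stand at 50% of their change in bond order at the transition state. As for where the saddle point lies, the blind forecast that the transition state would be central holds: the saddle point is central.

B: Do the oxygens pick up charge on the way?

A: The analysis puts -0.39 e on O5 at the reactant end of the path and -0.49 e on O5 at the transition state. The aminooxy oxygen has -0.33 e on O3 at the reactant end of the path and -0.46 e on O3 at the transition state.

B: Now the energies. What is the convention?

A: For the energies, what follows is electronic energy at ωB97M-V/def2-TZVP on geometries from B3LYP-D3(BJ)/def2-SVP in the gas phase wherever nothing else is named, with each barrier counted from the minimum at the reactant end of the path. The two ends of the path are separated by a reaction energy of -0.1 kcal/mol in electronic energy between the minima at the two ends of the path at ωB97M-V/def2-TZVP//B3LYP-D3(BJ)/def2-SVP in the gas phase.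

B: How high is the saddle point, and does the functional matter?

A: One alternative functional yields a 90.4 kcal/mol barrier in electronic energy above the minimum at the reactant end of the path at M06-2X/def2-TZVP//B3LYP-D3(BJ)/def2-SVP in the gas phase. The geometry level itself has an 80.8 kcal/mol barrier in electronic energy above the minimum at the reactant end of the path at B3LYP-D3(BJ)/def2-SVP in the gas phase. The reference value is an 84.8 kcal/mol barrier in electronic energy above the minimum at the reactant end of the path at ωB97M-V/def2-TZVP//B3LYP-D3(BJ)/def2-SVP in the gas phase.

B: And against that value?

A: The blind forecast of 65.0 kcal/mol for the barrier in electronic energy above the minimum at the reactant end of the path at ωB97M-V/def2-TZVP//B3LYP-D3(BJ)/def2-SVP in the gas phase lies 19.8 kcal/mol under the calculated value.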